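I start with the drawing and with what sits around the atoms that react: `C[C:8]([CH3:7])=[C:6](C)[CH-:5][N+:3]#[C:4]c1ccc(F)cc1>>C[C:8](=[CH2:7])/[C:6](C)=[CH:5]\[N:3]=[CH:4]\c1ccc(F)cc1`. On the left, C5 holds the formal minus charge and one hydrogen, and N3 next to it holds the formal plus charge. C4, the nitrile carbon, bears the fluorophenyl ring. C6 carries a methyl group, and C8 carries two, one of which is C7, the group that gives up H7.

As drawn, from left to right, this step is a [1,6] shift of hydrogen from a methyl group, cis to the dipole on the far carbon of the vinyl group, to the nitrile carbon of a C-vinyl nitrile ylide, giving a 2-azatriene.

The hydrogen has to get from one end of the chain to the other, past C8, C6, C5 and N3. As drawn, H7-C7 breaks and H7-C4 forms. Along the chain, C7-C8 rises to a double bond, C6-C5 rises to a double bond, C8-C6 drops to a single bond, and N3-C4 drops from a triple to a double bond. For a chemist planning around this molecule, the open questions are plain. How stretched is the hydrogen's old bond when the new one is forming? How far has each bond come at the transition state? What charge does H7 carry on its way across? How high is the climb, and where does the step end?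

In the reactant, the calculation has H7-C7 at 1.11 Å at the reactant end of the path. The optimised transition state has H7-C4 at 1.46 Å and H7-C7 at 1.28 Å at the transition state, and the product ends with H7-C4 at 1.11 Å at the product end of the path.

Charges are IAO charges and bond orders are Wiberg bond orders in the IAO basis, at B3LYP-D3(BJ)/def2-SVP. Now the progress of each bond: H7-C4 has made 39% of its change in bond order at the transition state, and H7-C7 has made 40% of its change in bond order. H7-C7 and H7-C4 are about equally far along at the transition state. This is an early transition state, and the path runs in one stage.

The carbon chain at that same point shows a bond order of 1.24 for C7-C8 at the transition state, a bond order of 1.28 for C6-C5 and a bond order of 1.49 for C8-C6.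

And the travelling hydrogen? The charges give H7 with a charge of 0.13 e at the reactant end of the path and H7 with a charge of 0.12 e at the transition state. Its destination has C4 with a charge of -0.08 e at the reactant end of the path and C4 with a charge of 0.00 e at the transition state.

That leaves the energy. Energies are given in electronic energy at ωB97M-V/def2-TZVP//B3LYP-D3(BJ)/def2-SVP in the gas phase and a barrier is counted from the reactant at its lowest located minimum, unless something else is named. Getting over the top takes a 14.7 kcal/mol barrier at ωB97M-V/def2-TZVP//B3LYP-D3(BJ)/def2-SVP in the gas phase, in electronic energy, above the reactant at its lowest located minimum.

The step ends with a -28.1 kcal/mol reaction energy at ωB97M-V/def2-TZVP//B3LYP-D3(BJ)/def2-SVP in the gas phase, in electronic energy, between the reactant and the product, each at its lowest located minimum.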